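The question: for the step `CO[C:2]1=[CH:5][C@@H:4]([SiH3:7])[CH:6]=[CH:3]1>>CO[C:2]1=[CH:3][C@H:6]([SiH3:7])[CH:4]=[CH:5]1`, how high is the barrier at each of three levels of theory, and what does each change of level do to it?

On the left, C2 carries the methoxy group, and C4 carries the silyl group and one hydrogen. C5, a ring carbon with one hydrogen, stands between them, and C6 and C3 complete the ring. C2 is double-bonded to C5, and C6 is double-bonded to C3. On the right, the silyl group stands on C6, next to C3 and C4, and the methoxy group remains on C2. Each side holds a ring of five carbon atoms. Read round that ring, both sides show one sequence: the carbon with the methoxy group, a carbon with one hydrogen, the carbon with the silyl group, then two further carbons with one hydrogen each.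

Si7-C6 forms and Si7-C4 breaks. C4-C5 and C3-C2 each rise to a double bond, while C6-C3 and C2-C5 each drop to a single bond.

The step drawn here, read from left to right, is a [1,5]-sigmatropic shift of a silyl group around a cyclopentadiene ring.

The saddle point and the minima on both sides were optimised at B3LYP-D3(BJ)/def2-SVP in the gas phase. B3LYP-D3(BJ)/def2-TZVP and ωB97X-D/def2-SVP enter as single points on those structures. What follows is electronic energy at B3LYP-D3(BJ)/def2-SVP in the gas phase wherever nothing else is named, with each barrier counted from the reactant at its lowest located minimum.

What does leaving the geometry's own level do to the barrier? How high is the barrier at each level? What energy separates the two sides?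

Of the two other levels, one changes the basis set alone.

Set against B3LYP-D3(BJ)/def2-SVP, B3LYP-D3(BJ)/def2-TZVP//B3LYP-D3(BJ)/def2-SVP moves the barrier, counted from the reactant at its lowest located minimum, by 0.0 kcal/mol, which counts as about the same, both in electronic energy in the gas phase.

The other keeps the basis set and changes the functional.

Set against B3LYP-D3(BJ)/def2-SVP, ωB97X-D/def2-SVP//B3LYP-D3(BJ)/def2-SVP moves the barrier, counted from the reactant at its lowest located minimum, by 0.2 kcal/mol, which counts as about the same, both in electronic energy in the gas phase.

Now the barriers themselves.

Keeping the structures of the saddle point and of the minima on both sides as B3LYP-D3(BJ)/def2-SVP gave them, the barrier in electronic energy above the reactant at its lowest located minimum in the gas phase is 16.5 kcal/mol at B3LYP-D3(BJ)/def2-SVP, 16.5 kcal/mol at B3LYP-D3(BJ)/def2-TZVP and 16.8 kcal/mol at ωB97X-D/def2-SVP.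

For the two sides, the calculation gives a 0.0 kcal/mol reaction energy in electronic energy between the separate, relaxed molecules of the two sides at B3LYP-D3(BJ)/def2-SVP in the gas phase.

The single point with the changed basis set returns a 0.0 kcal/mol reaction energy in electronic energy between the separate, relaxed molecules of the two sides at B3LYP-D3(BJ)/def2-TZVP//B3LYP-D3(BJ)/def2-SVP in the gas phase.

The single point with the changed functional returns a 0.0 kcal/mol reaction energy in electronic energy between the separate, relaxed molecules of the two sides at ωB97X-D/def2-SVP//B3LYP-D3(BJ)/def2-SVP in the gas phase.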